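Look at the two molecules on the board, `O=[N+]([O-])c1cccc(/[CH:3]=[CH:8]/[CH2:9][N:7]=[N+:6]=[N-:4])c1` and `Cl/[CH:3]=[CH:8]/[CH2:9][N:7]=[N+:6]=[N-:4]`, and read off what sits where. Both carry an azide group on the methylene carbon C9, bound through N7, and C9 is joined to the double bond C8-C3. The one difference is the group on C3: a 3-nitrophenyl group in one member, a chloro group in the other. What happens to these atoms? You can see it in `O=[N+]([O-])c1cccc(/[CH:3]=[CH:8]/[CH2:9][N:7]=[N+:6]=[N-:4])c1>>O=[N+]([O-])c1cccc([C@H:3]([N:4]=[N+:6]=[N-:7])[CH:8]=[CH2:9])c1`. N4, the terminal nitrogen of the azide, forms a new bond to C3, N7-C9 breaks, C9-C8 rises to a double bond and C8-C3 drops to a single bond. The group we changed sits directly on an atom that gains a bond, and C9, the atom that loses one, lies two bonds away from C3.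

What does this swap do to the barrier, and what does it do to each of the two bonds that form and break? For the energies here, barriers are counted from the reactant at its lowest located minimum; unless something else is named they are given in electronic energy, in the gas phase, at ωB97M-V/def2-TZVP//B3LYP-D3(BJ)/def2-SVP. In the calculation, going from the 3-nitrophenyl member to the chloro member raises the barrier in electronic energy above the reactant at its lowest located minimum at ωB97M-V/def2-TZVP//B3LYP-D3(BJ)/def2-SVP in the gas phase by 1.6 kcal/mol, from 28.0 kcal/mol to 29.6 kcal/mol.

Now you turn to the transition states, and you begin at C3, the carbon that carries the group. You also need a measure of progress: bond orders are Wiberg bond orders in the IAO basis, at B3LYP-D3(BJ)/def2-SVP. What about the new N4-C3 bond? Across the pair, the two members are about the same in the N4-C3 distance, the mean share of their change in bond order that the two forming and breaking bonds have made and the synchronicity, all at the transition state.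

Next, go to the other end of the chain. Where does the breaking bond N7-C9 stand? In the optimised structures, N7-C9 at the transition state of the chloro member, 2.17 Å, is shorter than that bond at the transition state of the 3-nitrophenyl member, 2.24 Å. Now set the two bonds of each member side by side: N4-C3 at the transition state of the 3-nitrophenyl member, 2.12 Å, is shorter than N7-C9, 2.24 Å, and N4-C3 at the transition state of the chloro member, 2.10 Å, is shorter than N7-C9, 2.17 Å. Which of the two bonds has come further in each? As for progress, N7-C9 is further along than N4-C3 at the transition state of the 3-nitrophenyl member, and N7-C9 is further along than N4-C3 at the transition state of the chloro member. And where on the path does the saddle point stand? Here, the transition state is central in both members.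

Where does the step end? The computed values are these: the reaction energy in electronic energy between the separate, relaxed molecules of the two sides at ωB97M-V/def2-TZVP//B3LYP-D3(BJ)/def2-SVP in the gas phase for the chloro member, -0.5 kcal/mol, is lower than that for the 3-nitrophenyl member, 1.9 kcal/mol.

Does the barrier go along with the N7-C9 distance at the transition state?

In this pair the lower barrier in electronic energy above the reactant at its lowest located minimum at ωB97M-V/def2-TZVP//B3LYP-D3(BJ)/def2-SVP in the gas phase goes with the longer N7-C9 distance at the transition state.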